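`CC(C)(C)/[CH:4]=[CH:9]/[CH2:1][O:5][C:8](C)=[CH2:6]`

A tert-butyl group sits on C4 and a methyl group sits on C8, and apart from hydrogen these two groups are the only substituents on the reacting atoms. The molecule that carries them is `C=C(C)OC/C=C/C(C)(C)C`, labelled `CC(C)(C)/[CH:4]=[CH:9]/[CH2:1][O:5][C:8](C)=[CH2:6]`, an open-chain ether in which O5 links two carbon fragments. On one side of the oxygen lies C1, a methylene carbon joined to C9, and C9 is doubly bonded to C4, so the tert-butyl group stands at the outer end of this three-carbon chain, on an alkene carbon that also holds one hydrogen. On the other side of the oxygen lies C8, an alkene carbon that holds the methyl group and is doubly bonded to C6, a methylene end with two hydrogens.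

The reaction is `CC(C)(C)/[CH:4]=[CH:9]/[CH2:1][O:5][C:8](C)=[CH2:6]>>CC(C)(C)[C@H:4]([CH2:6][C:8](C)=[O:5])[CH:9]=[CH2:1]`. C6-C4 forms, joining the methylene end to the carbon that bears the tert-butyl group, and O5-C1 breaks, detaching the oxygen from the three-carbon chain. In the same step, C8-O5 rises to a double bond, C1-C9 rises to a double bond, C6-C8 drops to a single bond and C9-C4 drops to a single bond. At the transition state the reacting atoms form a ring of six atoms, and its shape is a boat.

The product is `C=C[C@@H](CC(C)=O)C(C)(C)C`, labelled `CC(C)(C)[C@H:4]([CH2:6][C:8](C)=[O:5])[CH:9]=[CH2:1]`, an open-chain ketone. O5 is now the carbonyl oxygen on C8, and the methyl group has stayed on C8, so this end of the product is a methyl ketone. C6 is a methylene group between C8 and C4. The tert-butyl group has stayed on C4, which is now a saturated stereocentre, drawn in one configuration, with hydrogen, the tert-butyl group, C6 and C9 as its four neighbours. C9 and C1 make up a terminal vinyl group on C4.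

This reaction's class has a card, which rests on 42 reactions of our own computing; each is, as drawn, a Claisen-type [3,3]-sigmatropic rearrangement of an allyl vinyl or allyl aryl ether, sulfide or amine, and has a path that joins its two ends; all of them are computed here along the path that passes through a boat-shaped saddle point, start from a 2,6-disubstituted allyl vinyl ether, and vary in the (E) group on the end carbon of the allyl part, with a methyl group on the oxygen-bearing vinyl carbon. Energies are electronic energies at ωB97M-V/def2-TZVP//B3LYP-D3(BJ)/def2-SVP in the gas phase; a barrier counts from the minimum at the reactant end of the path. Eight of ten barriers of the card lie between 33.7 kcal/mol and 35.5 kcal/mol; the median is 34.9 kcal/mol. The card's test on itself: each member is left out in turn and given the median of the others; the mean absolute error is 0.5 kcal/mol, and 98% of the estimates lie within two kcal/mol. Left out in its turn, this reaction is given 34.9 kcal/mol. The calculation gives a barrier of 35.4 kcal/mol. Among the card's barriers this one lies at the upper edge of the span that holds eight of ten. The estimate is 0.5 kcal/mol too low; this miss is about as large as the card's mean error, 0.5 kcal/mol. At the saddle point, for C6-C4 eight of ten of the card's reactions have 2.38 Å to 2.45 Å, the card estimates 2.42 Å, and the calculation gives 2.44 Å; for O5-C1 eight of ten of the card's reactions have 1.93 Å to 2.02 Å, the card estimates 1.97 Å, and the calculation gives 1.99 Å. As judged by how far its bonds have changed, the saddle point is central.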